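Which bonds are new and which are gone in this step, and what sits at its reacting atoms? The azimine `COC(=O)[N-:2]/[N+:1](C)=[N:4]/C` is an open chain of three nitrogens: N2 at one end carries the ester group, a methoxycarbonyl, and a formal negative charge; N1 in the middle carries a methyl group and a formal positive charge; N4 at the other end carries a methyl group. The alkyne `c1coc([C:9]#[CH:3])n1` has a terminal carbon, C3, with one hydrogen, and an inner carbon, C9, joined to the oxazole ring at the ring carbon that lies between the ring oxygen and the ring nitrogen. The product is `COC(=O)[N:2]1[N:1](C)[N:4](C)[CH:3]=[C:9]1c1ncco1`, a neutral molecule with a ring of five atoms.

As drawn, from left to right, this step is a 1,3-dipolar cycloaddition of an azimine to an alkyne.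

Two bonds form. N4-C3 is a new bond between the methyl-bearing end nitrogen of the azimine and the terminal alkyne carbon. N2-C9 is the other new bond, between the ester-bearing end nitrogen and the alkyne carbon that carries the oxazole ring. No link between two atoms is gone on the product side. N4-N1, drawn double in the azimine, drops to a single bond, and C3-C9, drawn triple in the alkyne, is a double bond in the product. The formal charges on N2 and N1 have no counterpart in the product. The new ring runs N2, N1, N4, C3, C9 and back to N2, with the ester group and the oxazole ring on neighbouring ring atoms.

Reaction energies are differences between the separate, relaxed molecules of the two sides; the two levels differ in how the energy is computed, not in the structures: the geometries are those of B3LYP-D3(BJ)/def2-SVP; the comparison is of electronic energies in the gas phase. For this step the calculation gives a reaction energy of -58.4 kcal/mol at B3LYP/def2-SVP and of -66.4 kcal/mol at B3LYP-D3(BJ)/def2-SVP; that is a shift of -8.0 kcal/mol. In this class, with 413 steps counted, the shift has a median of -8.1 kcal/mol, eight of ten from -9.8 kcal/mol to -6.8 kcal/mol; this step, one of those counted, lies inside that span. For a further step of this class, the class's rule gives that step's reaction energy at B3LYP-D3(BJ)/def2-SVP as the one at B3LYP/def2-SVP less 8.1 kcal/mol, with a margin of 1.7 kcal/mol, as far as that span reaches from the median; the margin tells how well the one level can stand in for the other in this class, not how accurate either is. Applied to this step, the rule turns -58.4 kcal/mol into -66.5 kcal/mol (less 8.1 kcal/mol); the calculation at B3LYP-D3(BJ)/def2-SVP has -66.4 kcal/mol, 0.1 kcal/mol away, inside the margin.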